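The rings of this molecule are a cyclohexane, a pyrrolidinone, a benzimidazole and a phenyl group: `C(F)(F)(c1c2[nH]c(nc2ccc1)[C@@H]1C([N:3](CC1)[C@@H:1]1[C@H:7]([CH2:6]S(c2ccccc2)(=O)=O)[CH2:8][C@H:4]([N:5](C(C)C)C)[CH2:2][CH2:9]1)=O)F`. The cyclohexane holds the lactam nitrogen N3 of the pyrrolidinone at C1. The pyrrolidinone carries the benzimidazole at the carbon beside its carbonyl, and the benzene part of the benzimidazole bears a trifluoromethyl group. The phenyl group hangs on a sulfone, which the methylene C6 ties to C7. Both energies and geometries were taken from a neural network potential named OrbMol v2. The moving part is the cyclohexane itself, C4-C2-C9-C1-C7-C8. What happens here is a cyclohexane ring passing out of its chair. Three ring atoms carry groups. C4 bears N5, a tertiary amine with methyl and isopropyl groups, and lies across the ring from C1. C1 and C7 are bonded neighbours, with the lactam and the sulfonylmethyl arm side by side. C2, C9 and C8 are plain methylene units. The drawing leaves several questions open. How do the three substituents stand on the ring at the start? What shape does the ring reach, and how far does it pucker along the way? What is the barrier? In the chair, N5 on C4 is equatorial, N3 on C1 is axial and C6 on C7 is equatorial. The path starts from this chair, which need not be the lower one. A chair lies at the start and a twist-boat at the end. The potential was built to copy ωB97M-V in def2-TZVPD. The ring's puckering amplitude reads 0.59 Å in the transition structure, against 0.54 Å in the chair and 0.79 Å in the twist-boat. Barriers count from the first minimum, as gas-phase electronic energy, where nothing else is named. The ring passes from the chair to the saddle point over a barrier of 9.6 kcal/mol in electronic energy. One starting conformer underlies the barrier. The same step carries 9.7 kcal/mol as the free energy of activation at 298 K (low modes after Grimme). Counted from the start, the final form is 5.6 kcal/mol higher in electronic energy, and the twist-boat sits behind 4.0 kcal/mol in electronic energy for the reverse step. In free energy at 298 K, the end minus the start is 5.1 kcal/mol. This is the first leg of a ring inversion; the way on to the other chair was not computed.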